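Five atoms make up the ring in which the bonds change, and the labelled reaction names them: `CC[N+:8](=[CH2:2])[O-:4].COC[N:9]=[CH2:6]>>CC[N:8]1[CH2:2][N:9](COC)[CH2:6][O:4]1`. As drawn, from left to right, this step is a 1,3-dipolar cycloaddition of a nitrone to an imine. Partner A is `[CH2:2]=[N+:8]([O-:4])CC`, which bears C2, O4 and N8, and partner B is `[CH2:6]=[N:9]COC`, which bears C6 and N9.

What has to be known before anything else? Which bonds change. Two bonds form, C2-N9 and O4-C6. C2 is the methylene end of partner A, O4 is its oxygen with the negative formal charge, and N8 between them carries the ethyl group and the positive formal charge. C6 is the methylene end of partner B, and N9 carries the methoxymethyl group. C2-N8 drops to a single bond, and so does N9-C6. The drawn product holds a ring of five atoms, with N8 bonded to O4 as in partner A. The drawing leaves the timing of these changes open. For what comes next, bond orders are Wiberg bond orders in the IAO basis and charges are IAO charges, at B3LYP-D3(BJ)/def2-SVP.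

Do the two new bonds grow in one movement, or does one of them get there ahead of the other? And how long are they at the saddle point? This exo transition state has 2.07 Å for C2-N9 and 1.95 Å for O4-C6 at the transition state. The product end of the path has a C2-N9 distance of 1.47 Å at the product end of the path and an O4-C6 distance of 1.43 Å. Two lengths at one point describe one point; the whole path has to be asked as well. Along the path O4-C6 and C2-N9 change together, and along the path the bonds change in one stage.

A sceptic still wants the figure for each bond: how far has it come? C2-N9 stands at 42% of its change in bond order at the transition state, and O4-C6 stands at 46% of its change in bond order. At the transition state, O4-C6 and C2-N9 are about equally far along. Where then does the saddle point lie between the two ends? The saddle point is central. And what is left of the bonds that the partners bring along? The calculation has a C2-N8 bond order of 1.40 at the transition state, an N9-C6 bond order of 1.49 and an N8-O4 bond order of 1.14.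

Which partner gives electrons, and how much? Partner A has given up 0.07 e of charge at the transition state, and partner B has taken up 0.07 e of charge at the transition state. Which of the two orbital gaps is the wider one? The gap from the HOMO of partner B to the LUMO of partner A at B3LYP-D3(BJ)/def2-SVP, 6.3 eV, is larger than the gap from the HOMO of partner A to the LUMO of partner B at B3LYP-D3(BJ)/def2-SVP, 5.4 eV.

Only now comes the question of height. How high is the climb? Here the level is B3LYP-D3(BJ)/def2-TZVP//B3LYP-D3(BJ)/def2-SVP in the gas phase, energies are told in free energy (low modes after Grimme, 1 M) and a barrier is measured from the separated molecules, save where something else is named. The calculation gives a barrier that comes to 25.8 kcal/mol above the separated molecules, in free energy (low modes after Grimme, 1 M) at B3LYP-D3(BJ)/def2-TZVP//B3LYP-D3(BJ)/def2-SVP in the gas phase. What does it cost to bend each partner into shape, and how much do the bent partners win back from each other? The 20.7 kcal/mol of electronic energy to distort partner A, the 9.4 kcal/mol of electronic energy to distort partner B and the electronic interaction energy of -21.7 kcal/mol between them add up to the barrier of 8.4 kcal/mol in electronic energy above the separated molecules at B3LYP-D3(BJ)/def2-SVP in the gas phase. Where does the step end? It ends with a -1.5 kcal/mol reaction energy between the separate, relaxed molecules of the two sides, in free energy (low modes after Grimme, 1 M) at B3LYP-D3(BJ)/def2-TZVP//B3LYP-D3(BJ)/def2-SVP in the gas phase. This step's reaction energy is better taken from ωB97M-V/def2-TZVP, which on the same geometries gives -11.4 kcal/mol in free energy.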